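`[Pd+:5]<-1([CH2:4][CH2:6]c2ccc([C@H]3NN=C(c4cccc(OC)c4)[C@@H]3O)cc2)<-[n:2]2ccccc2-c2[n:1]1cccc2`

Next to the palladium, Pd5, sit two pyridine rings joined by a carbon-carbon bond, each offering its nitrogen, N1 and N2, to the metal, and a methylene carbon, C4, attached by a single bond. From C4 the chain runs on to C6, which carries H6, one further hydrogen and a benzene ring. At the far end of that benzene ring hangs a five-membered ring with two adjacent nitrogens; one of its carbons bears a hydroxyl group, and another bears a methoxyphenyl group.

The step reads: `[Pd+:5]<-1([CH2:4][CH2:6]c2ccc([C@H]3NN=C(c4cccc(OC)c4)[C@@H]3O)cc2)<-[n:2]2ccccc2-c2[n:1]1cccc2>>[PdH+:5]<-1<-2(<-[CH:6](=[CH2:4]1)c1ccc([C@@H]3[C@H](C(c4cc(ccc4)OC)=NN3)O)cc1)<-[n:1]1c(-c3cccc[n:2]23)cccc1`.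

As drawn, the step is a beta-hydride elimination at cationic palladium. By the drawing, Pd5-H6 forms, and C6-H6 breaks; C6 joins Pd5 as part of the bound alkene; the ligands on Pd5 at the start include bipyridine. Behind both energies and geometries stands a neural network potential named OrbMol v2. The five-membered ring, its hydroxyl group and the methoxyphenyl group keep their connections throughout, and attention belongs on the atoms around Pd5.

The drawing leaves several matters open. Does H6 touch the metal before the step begins? At the start H6 and C6 are held by Pd5 in an agostic contact that is not drawn. Which group stands opposite which nitrogen? At the start C4 stands across Pd5 from N1, at the end the former H6 from N2; forms with the ligands rearranged were not computed. Does the cation stand alone or with a partner? The complex is a cation with one charge, taken without a counterion.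

Three points carry the geometry, and the migrating hydrogen comes first. At the outset C6-H6 is 1.26 Å, at the top 1.74 Å; at the top Pd5-H6 is 1.54 Å, at the finish 1.51 Å. The two carbons follow. At the outset Pd5-C6 is 2.26 Å, at the top 2.27 Å; at the top Pd5-C4 measures 2.08 Å; it is 2.00 Å at the outset and 2.20 Å at the finish. C4-C6 is 1.47 Å at the outset, 1.40 Å at the top and 1.37 Å at the finish. Both nitrogens stay attached to the metal along the whole path. At the outset Pd5-N1 is 2.14 Å, at the top 2.10 Å, at the finish 2.07 Å; Pd5-N2 passes from 2.08 Å through 2.15 Å at the top to 2.19 Å. The angle N1-Pd5-H6 is 97° at the top and 92° at the finish.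

OrbMol v2 imitates ωB97M-V/def2-TZVPD; a small network taught at that level on like steps corrected the electronic energies. The energies that follow carry that correction. The zero is the first minimum, in gas-phase electronic energy. The path passes over an activation barrier of 2.8 kcal/mol. The path began from a single starting conformer. End minus start is 0.2 kcal/mol, too little to call one the lower. One barrier of the step, forward or back, is near the error of the method. The electronic energies include no zero-point energy, while a hydrogen moves in this step.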